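`C/[CH:4]=[CH:3]/[CH2:8][O:2]/[CH:6]=[CH:9]/c1ccc(O)cc1`

Let us begin at the board with the ring of six reacting atoms, C4, C3, C8, O2, C6 and C9, in this step: `C/[CH:4]=[CH:3]/[CH2:8][O:2]/[CH:6]=[CH:9]/c1ccc(O)cc1>>C[C@@H:4]([CH:3]=[CH2:8])[C@H:9](c1ccc(O)cc1)[CH:6]=[O:2]`. We read the left side along the chain. C4 carries a methyl group and is double-bonded to C3. C3 is joined to C8, and O2 links C8 to C6. C6 is double-bonded to C9, and C9 carries the hydroxyphenyl group.

Now we compare that with the right side. C9-C4 forms and O2-C8 breaks. C6-O2 rises to a double bond, and so does C8-C3. C9-C6 drops to a single bond, and so does C3-C4. The step drawn here, read from left to right, is a Claisen-type [3,3]-sigmatropic rearrangement of an allyl vinyl or allyl aryl ether, sulfide or amine. In the calculation, the six atoms at the transition state form a boat.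

So we have one saddle point, and we can put two questions on the board. How high does it stand above the reactant? And which number do we get from each kind of energy and from each level on the same structures?

We need a convention before any number: energies are given in electronic energy at ωB97M-V/def2-TZVP//B3LYP-D3(BJ)/def2-SVP in the gas phase and a barrier is counted from the reactant at its lowest located minimum, unless something else is named. For the bare electronic energy, the calculation gives a barrier that comes to 33.9 kcal/mol in electronic energy above the reactant at its lowest located minimum at ωB97M-V/def2-TZVP//B3LYP-D3(BJ)/def2-SVP in the gas phase.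

Let us walk through the kinds of energy. With zero-point energy we reach a barrier that comes to 32.0 kcal/mol in electronic energy with zero-point energy above the reactant at its lowest located minimum at ωB97M-V/def2-TZVP//B3LYP-D3(BJ)/def2-SVP in the gas phase. Enthalpy brings a barrier that comes to 31.7 kcal/mol in enthalpy above the reactant at its lowest located minimum at ωB97M-V/def2-TZVP//B3LYP-D3(BJ)/def2-SVP in the gas phase. The harmonic free energy brings a barrier that comes to 35.0 kcal/mol in free energy (harmonic, 1 atm) above the reactant at its lowest located minimum at ωB97M-V/def2-TZVP//B3LYP-D3(BJ)/def2-SVP in the gas phase.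

The treatment of low modes after Grimme places the entropy of each vibration between that of a harmonic oscillator and that of a free rotor, closer to the rotor the softer the vibration, and it leaves zero-point energy and enthalpy harmonic. Treated that way, the free energy gives a barrier that comes to 33.6 kcal/mol in free energy (low modes after Grimme, 1 atm) above the reactant at its lowest located minimum at ωB97M-V/def2-TZVP//B3LYP-D3(BJ)/def2-SVP in the gas phase. The standard state comes next, and the harmonic route gives a barrier that comes to 35.0 kcal/mol in free energy (harmonic, 1 M) above the reactant at its lowest located minimum at ωB97M-V/def2-TZVP//B3LYP-D3(BJ)/def2-SVP in the gas phase. The route after Grimme gives a barrier that comes to 33.6 kcal/mol in free energy (low modes after Grimme, 1 M) above the reactant at its lowest located minimum at ωB97M-V/def2-TZVP//B3LYP-D3(BJ)/def2-SVP in the gas phase.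

Now we hold the structures fixed and turn to the levels. Level after level on the same structures (the saddle point and the minima on both sides, from B3LYP-D3(BJ)/def2-SVP), the barrier in electronic energy above the reactant at its lowest located minimum in the gas phase reads 26.6 kcal/mol at B3LYP-D3(BJ)/def2-SVP, 24.9 kcal/mol at B3LYP-D3(BJ)/6-31G(d), 33.8 kcal/mol at M06-2X/6-311+G(d,p), 34.8 kcal/mol at ωB97X-D/def2-SVP and 33.9 kcal/mol at ωB97M-V/def2-TZVP. We take the level of the geometry as our reference and go through the others one at a time. Here, going from B3LYP-D3(BJ)/def2-SVP to B3LYP-D3(BJ)/6-31G(d)//B3LYP-D3(BJ)/def2-SVP, in electronic energy in the gas phase, lowers the barrier, counted from the reactant at its lowest located minimum, by 1.7 kcal/mol. Next, going from B3LYP-D3(BJ)/def2-SVP to M06-2X/6-311+G(d,p)//B3LYP-D3(BJ)/def2-SVP, in electronic energy in the gas phase, raises the barrier, counted from the reactant at its lowest located minimum, by 7.2 kcal/mol. And going from B3LYP-D3(BJ)/def2-SVP to ωB97X-D/def2-SVP//B3LYP-D3(BJ)/def2-SVP, in electronic energy in the gas phase, raises the barrier, counted from the reactant at its lowest located minimum, by 8.2 kcal/mol.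

Where does the step lead? The path has a reaction energy of -13.9 kcal/mol in electronic energy between the minima at the two ends of the path at ωB97M-V/def2-TZVP//B3LYP-D3(BJ)/def2-SVP in the gas phase. The geometry's level gives a reaction energy of -10.9 kcal/mol in electronic energy between the minima at the two ends of the path at B3LYP-D3(BJ)/def2-SVP in the gas phase.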